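We put the step on the board: `C[C@H:4]1[CH:3]=[C:2](c2cccc(Cl)c2)[CH2:6][N:8]=[N:7]1>>C/[CH:4]=[CH:3]/[C:2](c1cccc(Cl)c1)=[CH2:6].[N:8]#[N:7]`. Two bonds have to break, C4-N7 and C6-N8, and no bond forms between atoms that start apart. The rest is a change of order along the chain: C4-C3 rises to a double bond, C2-C6 rises to a double bond, C3-C2 drops to a single bond, and N8-N7 goes from the double bond as drawn to the triple bond of dinitrogen.

Let us read the reactant once more. It is a ring of six atoms. C4 carries the methyl group, C2 carries the chlorophenyl ring, C6 is a methylene, and N7 and N8 are joined to each other. As drawn, from left to right, this step is a retro-Diels-Alder loss of dinitrogen from a 3,6-dihydropyridazine to a diene.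

Now we have a saddle point to talk about. It and the minima on both sides are optimised at B3LYP-D3(BJ)/def2-SVP, and every other level we use today is a single point on those geometries. To speak of heights at all, we need a convention: the level is B3LYP-D3(BJ)/def2-SVP in the gas phase and the energies are given in electronic energy, unless something else is named; a barrier is counted from the reactant at its lowest located minimum.

So what do we want to know? How high is the barrier at each level? Which way does each shift go from the geometry's own level, and by how much?

Let us take the shifts ahead of the barriers. Two of the levels share a basis set and differ in functional, and we start with those. Going from B3LYP-D3(BJ)/def2-SVP to M06-2X/def2-TZVP//B3LYP-D3(BJ)/def2-SVP, in electronic energy in the gas phase, raises the barrier, counted from the reactant at its lowest located minimum, by 2.1 kcal/mol. Next to it on the board, going from B3LYP-D3(BJ)/def2-SVP to PBE0-D3(BJ)/def2-TZVP//B3LYP-D3(BJ)/def2-SVP, in electronic energy in the gas phase, raises the barrier, counted from the reactant at its lowest located minimum, by 2.4 kcal/mol.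

Then come the two levels that share a functional and differ in basis set. Going from B3LYP-D3(BJ)/def2-SVP to ωB97X-D/6-311+G(d,p)//B3LYP-D3(BJ)/def2-SVP, in electronic energy in the gas phase, raises the barrier, counted from the reactant at its lowest located minimum, by 4.0 kcal/mol. For the other member of that pair, going from B3LYP-D3(BJ)/def2-SVP to ωB97X-D/def2-SVP//B3LYP-D3(BJ)/def2-SVP, in electronic energy in the gas phase, raises the barrier, counted from the reactant at its lowest located minimum, by 5.5 kcal/mol.

With the shifts written up, we add the barriers themselves, in the same order of levels, with the geometry's own level at the head of the line. The barrier in electronic energy above the reactant at its lowest located minimum in the gas phase, always with the saddle point and the minima on both sides as optimised at B3LYP-D3(BJ)/def2-SVP, comes to 9.0 kcal/mol at B3LYP-D3(BJ)/def2-SVP, 11.1 kcal/mol at M06-2X/def2-TZVP, 11.4 kcal/mol at PBE0-D3(BJ)/def2-TZVP, 13.0 kcal/mol at ωB97X-D/6-311+G(d,p) and 14.5 kcal/mol at ωB97X-D/def2-SVP.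

One column remains on the board. Where do the diene and dinitrogen end up, measured against the ring we began with? For the geometry's own level, the calculation gives a -30.4 kcal/mol reaction energy in electronic energy between the separate, relaxed molecules of the two sides at B3LYP-D3(BJ)/def2-SVP in the gas phase. Next we write a -36.4 kcal/mol reaction energy in electronic energy between the separate, relaxed molecules of the two sides at M06-2X/def2-TZVP//B3LYP-D3(BJ)/def2-SVP in the gas phase, and beside it a -27.0 kcal/mol reaction energy in electronic energy between the separate, relaxed molecules of the two sides at PBE0-D3(BJ)/def2-TZVP//B3LYP-D3(BJ)/def2-SVP in the gas phase. The remaining pair of levels brings a -32.8 kcal/mol reaction energy in electronic energy between the separate, relaxed molecules of the two sides at ωB97X-D/6-311+G(d,p)//B3LYP-D3(BJ)/def2-SVP in the gas phase and a -28.4 kcal/mol reaction energy in electronic energy between the separate, relaxed molecules of the two sides at ωB97X-D/def2-SVP//B3LYP-D3(BJ)/def2-SVP in the gas phase.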